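I start where the forecaster started, with the structures: `N[C:6](=O)[CH2:4][C:7](=O)[O:5]O>>O=[C:7]=[CH2:4].N[C:6](=O)[O:5]O`. The forecaster thought of one concerted shift of an acyl group from carbon to oxygen.

I read the labels before going on. C4 is the methylene carbon, bonded to C6 and to C7. C6 is the amide carbon. C7 is a carbonyl carbon bonded to O5, and O5 carries a hydroxyl group. C6-O5 forms. C4-C6 breaks. C7-O5 breaks. C4-C7 rises to a double bond. At the transition state the reacting atoms form a ring of four atoms: C4, C6, O5 and C7.

The forecaster judged such a four-membered cyclic transition state orbitally unfavourable, and it expected this to push the barrier up. The forecaster argued that the amino group on C6 should help by lone-pair donation. It expected the fragment containing C4 to spread its charge onto the C7 carbonyl. The forecaster reasoned that these two features would moderate the cost. The forecaster thought, probably mistakenly since hydroperoxide leaves more readily than hydroxide, that the hydroxyl on O5 would make O5 a poor leaving partner for C7. It reasoned that C7-O5 should therefore be fairly stretched while C6-O5 forms. The forecaster judged the two products not especially stabilised relative to the reactant. It concluded that the step should be somewhat endothermic and that the transition state should sit roughly midway. Both breaking bonds were expected to be well elongated, and neither was expected to be complete. The forecaster concluded with one value for the barrier, one length each for C4-C6 and C7-O5, and a central position along the path.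

Now I turn to the calculation. I want a real saddle point, and the optimised structure has a single imaginary frequency of 525i cm-1. Next I need the convention for energies. Unless something else is named, an energy here is an electronic energy at ωB97M-V/def2-TZVP on geometries from B3LYP-D3(BJ)/def2-SVP in the gas phase, and a barrier is counted from the minimum at the reactant end of the path.

How high is the step? The calculation gives a barrier of 72.6 kcal/mol in electronic energy above the minimum at the reactant end of the path at ωB97M-V/def2-TZVP//B3LYP-D3(BJ)/def2-SVP in the gas phase. The blind forecast of 42.0 kcal/mol for the barrier in electronic energy above the minimum at the reactant end of the path at ωB97M-V/def2-TZVP//B3LYP-D3(BJ)/def2-SVP in the gas phase came out 30.6 kcal/mol too low. Next comes a reaction energy of 24.6 kcal/mol in electronic energy between the minima at the two ends of the path at ωB97M-V/def2-TZVP//B3LYP-D3(BJ)/def2-SVP in the gas phase.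

I move to the geometry and take one bond at a time. The path opens with C4-C6 at 1.53 Å at the reactant end of the path. Then comes C4-C6 at 1.81 Å at the transition state. The forecast of 2.05 Å for C4-C6 came out 0.24 Å too long.

Now the other breaking bond. The starting structure has C7-O5 at 1.36 Å at the reactant end of the path. The saddle point has C7-O5 at 2.12 Å at the transition state. Regarding this distance, the forecast of 1.85 Å for C7-O5 came out 0.27 Å too short.

That leaves the new bond. I find C6-O5 at 1.65 Å, and the path ends with C6-O5 at 1.37 Å at the product end of the path.

Lengths alone leave me short of a common scale, so I take one. The bond orders are of Wiberg's kind, in the IAO basis and the charges are IAO charges, at B3LYP-D3(BJ)/def2-SVP. At the saddle point I read a bond order of 0.58 for C6-O5 at the transition state, a bond order of 0.56 for C4-C6 and a bond order of 0.23 for C7-O5. Beside them stands a bond order of 1.29 for C4-C7.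

I convert these into progress, bond by bond. C6-O5 has covered 58% of the way to its product bond order. C4-C6 has covered 41% of the way to its product bond order. C7-O5 has covered 79% of the way to its product bond order. The three forming and breaking bonds have made 59% of their change in bond order on average. The calculation also reports a synchronicity of 0.83 at the transition state. Along the path the bonds change in one stage.

One question remains: where the saddle point sits. The blind forecast that the transition state would be central holds: the saddle point is central.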